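`C=[N:8][C:9](=C)[CH:2]=[O:3]`

From the drawing: C2 is an aldehyde carbon, bearing one hydrogen and double-bonded to O3, and it is attached to C9; C9 carries a methylene end through a carbon-carbon double bond and is also bonded to N8; N8 is an imine nitrogen, double-bonded to another methylene end. The step as drawn is `C=[N:8][C:9](=C)[CH:2]=[O:3]>>C=[N:8][CH:2]1[O:3][C:9]1=C`. In this step a carbon-nitrogen bond forms, a carbon-oxygen bond forms, a carbon-nitrogen bond breaks and a carbon-oxygen double bond becomes a single bond; the steps of its class, steps that start from one molecule, taken from two public data sets and computed anew, all share this pattern of bonds between the same elements. Of a structure only the changing bonds, and which of them have an atom in common, decide on membership; 9 non-hydrogen atoms is the largest member's size. The reactant is an open chain with no ring, an aldehyde and an imine joined through the alkene carbon C9, and one molecule of it gives one molecule of an isomer. N8 leaves C9 for C2: C9-N8 breaks and C2-N8 forms. O3 gains a bond to C9: C9-O3 forms, and C2-O3 drops to a single bond. At the saddle point the reacting atoms C2, O3, C9 and N8 form a ring of four atoms. New in the product is a three-membered epoxide ring of C2, O3 and C9. In it C2 bears the hydrogen and the imine nitrogen N8, and C9 bears the methylene end as an exocyclic double bond. Electronic energies in the gas phase, barriers from the minimum at the reactant end of the path; both levels on geometries from B3LYP-D3(BJ)/def2-SVP. This step's barrier reads 94.8 kcal/mol at M06-2X/def2-TZVP and 92.9 kcal/mol at ωB97M-V/def2-TZVP, a move by -1.9 kcal/mol. That move has a median of -0.6 kcal/mol in its class (109 steps computed alike) and runs from -2.4 kcal/mol to +0.5 kcal/mol in eight of ten: this step lies inside that span. The class moves by -0.6 kcal/mol in the median, by less than its allowance; on a single step the median may help or not; for a next step of this class computed alike, add the class's median to its barrier at M06-2X/def2-TZVP and allow 1.8 kcal/mol either way for the barrier at ωB97M-V/def2-TZVP: of the steps counted, eight of ten or more bear that out. Taken as it is, this step's barrier at M06-2X/def2-TZVP misses the one at ωB97M-V/def2-TZVP by 1.9 kcal/mol; the sum with the median, 94.2 kcal/mol, is 1.3 kcal/mol off, within the allowance. This step is one of the 109 steps counted.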